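In `[H]/[N:9]=[C:6](/C)[CH2:3][CH:4](O)[OH:1]>>O[CH:4]=[O:1].C[C:6]([NH2:9])=[CH2:3]`, the bond N9-H1 has to form, and the bonds O1-H1 and C4-C3 have to break. What changes in this step is this: a hydrogen-nitrogen bond forms, a carbon-carbon bond breaks, a hydrogen-oxygen bond breaks, a carbon-carbon single bond becomes a double bond, a carbon-oxygen single bond becomes a double bond and a carbon-nitrogen double bond becomes a single bond; the class of this step holds steps that start from one molecule, taken from a public data set and computed anew, that share one pattern of such changes with it. The sorting looks at the changing bonds and at which of them share an atom, at nothing beyond in the molecule; the members hold up to 10 non-hydrogen atoms. The reactant is an open-chain imine that is also a geminal diol. C4 bears two hydroxyl groups and a hydrogen, and O1 with H1 is one of those hydroxyl groups. C3 is a methylene carbon linking C4 to the imine carbon C6, which bears a methyl group. N9, double-bonded to C6, carries a hydrogen of its own. The oxygen that gives up H1 and the nitrogen that takes it up are O1 and N9, and the break at C4-C3 parts the chain into two molecules. The reacting atoms H1, O1, C4, C3, C6 and N9 form a ring of six atoms at the saddle point. C4-O1 rises to a double bond, and C4, with its remaining hydroxyl group and hydrogen, is then the carbon of formic acid. C3-C6 rises to a double bond and C6-N9 drops to a single bond. The second product is an enamine: C3 is now a terminal methylene end, and N9 is an amino nitrogen bearing two hydrogens, the former H1 among them. Both barriers are electronic energies in the gas phase, counted from the minimum at the reactant end of the path, on geometries from B3LYP-D3(BJ)/def2-SVP. The barrier of this step: 28.8 kcal/mol at B3LYP-D3(BJ)/def2-SVP; 35.5 kcal/mol at ωB97M-V/def2-TZVP; the move, +6.7 kcal/mol. Its class, 31 steps computed alike, has a median of +5.1 kcal/mol for that change, with eight of ten from +3.4 kcal/mol to +7.3 kcal/mol: this step lies inside that span. For a next step of this class computed alike, add the class's median to its barrier at B3LYP-D3(BJ)/def2-SVP and allow 2.2 kcal/mol either way for the barrier at ωB97M-V/def2-TZVP: in the class itself that held for eight of ten or more of the steps. This step itself: 28.8 kcal/mol at B3LYP-D3(BJ)/def2-SVP against 35.5 kcal/mol at ωB97M-V/def2-TZVP, 6.7 kcal/mol apart; with the median added 33.9 kcal/mol, 1.6 kcal/mol apart: within the allowance. This step is itself among the 31 steps counted.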